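On seeing the structures, the forecaster thought of a cycloaddition in which a three-atom unit adds across a carbon-carbon double bond. Partner A is `[CH:2]#[N+:3][CH2-:7]`, which bears C2, N3 and C7, and partner B is `[CH2:8]=[C:4](C)OC`, which bears C4 and C8. As drawn, C7 is a methylene carbon with a formal negative charge, N3 carries the formal positive charge, and C2 is the other terminus of the three-atom chain. In the second molecule C8 is an unsubstituted methylene end, while C4 bears a methyl group and a methoxy group. The new bonds C2-C4 and C7-C8 form, so a five-membered ring closes in the product `CO[C@@]1(C)C=NCC1`.

The forecaster reasoned that both molecules are rich in electrons. It reasoned that such a pairing would leave the frontier orbitals apart, so the barrier should be neither negligible nor prohibitive. The forecaster argued that C7-C8 joins two methylene carbons and should therefore be the shorter contact at the saddle point. The forecaster thought that the two substituents on C4 would encumber that carbon and would stabilise positive character there, so that C2-C4 should remain the longer contact. The forecaster concluded that both contacts would still be long and that the alkene would keep its double-bond character, so that the saddle point should lie early on the path.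

The geometry comes before the energies. For the bond to the substituted carbon, the optimised saddle point has C2-C4 at 2.45 Å at the transition state. The forecast of 2.70 Å for C2-C4 is 0.25 Å longer than the calculated value. The contact between the two methylene carbons appears as C7-C8 at 2.37 Å. On this second distance, the forecast of 2.20 Å for C7-C8 is 0.17 Å shorter than the calculated value. For reference, the ring once closed shows C2-C4 at 1.53 Å at the product end of the path and C7-C8 at 1.54 Å.

How far the bonding has come is a matter of bond orders, and here the bond orders are of Wiberg's kind, in the IAO basis and the charges are IAO charges, at B3LYP-D3(BJ)/def2-SVP. The analysis assigns a bond order of 0.23 for C2-C4 at the transition state and a bond order of 0.29 for C7-C8. The bonds within the two molecules that give up multiple-bond character show a bond order of 1.56 for C4-C8 and a bond order of 1.44 for N3-C7, which is drawn single in both reactant and product but has partial double-bond character in partner A through delocalisation. These bonds also include C2-N3, which drops from the drawn triple bond to a double bond in the product. The two forming bonds have made 27% of their change in bond order on average. As to the place of the saddle point on the path, the blind forecast that the transition state would be early holds: the saddle point is early.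

The energies remain, and a convention is needed: energies are given in electronic energy at ωB97M-V/def2-TZVP//B3LYP-D3(BJ)/def2-SVP in the gas phase, unless something else is named, and a barrier is counted from the complex of the two partners. The frontier orbitals are considered next: the gap from the HOMO of partner B to the LUMO of partner A at B3LYP-D3(BJ)/def2-SVP, 5.7 eV, is smaller than the gap from the HOMO of partner A to the LUMO of partner B at B3LYP-D3(BJ)/def2-SVP, 6.8 eV. The cost of reaching the saddle-point geometry can be split between the two molecules: the 14.8 kcal/mol of electronic energy to distort partner A, the 7.6 kcal/mol of electronic energy to distort partner B and the electronic interaction energy of -11.7 kcal/mol between them add up to the barrier of 10.7 kcal/mol in electronic energy above the separated molecules at B3LYP-D3(BJ)/def2-SVP in the gas phase. Ring closure is accompanied by a reaction energy of -65.8 kcal/mol in electronic energy between the minima at the two ends of the path at ωB97M-V/def2-TZVP//B3LYP-D3(BJ)/def2-SVP in the gas phase. The climb itself comes out as a 17.3 kcal/mol barrier in electronic energy above the complex of the two partners at ωB97M-V/def2-TZVP//B3LYP-D3(BJ)/def2-SVP in the gas phase. The blind forecast of 12.0 kcal/mol for the barrier in electronic energy above the complex of the two partners at ωB97M-V/def2-TZVP//B3LYP-D3(BJ)/def2-SVP in the gas phase lies 5.3 kcal/mol under the calculated value.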